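The alkene `C[C:5](C)=[CH:6]C=O` carries two methyl groups on C5 and a formyl group on C6. C6 also bears one hydrogen, and C5 bears none. The formyl carbon is bonded to C6 and has no bond to C5. The other partner, `[CH2:9]=[S+:4][O-:7]`, is a chain of three heavy atoms: C9, a methylene end with two hydrogens, is double-bonded to S4, and S4 is bonded to O7. S4 carries the formal positive charge and O7 the formal negative one.

The step as drawn is `[CH2:9]=[S+:4][O-:7].C[C:5](C)=[CH:6]C=O>>C[C:5]1(C)[O:7][S:4][CH2:9][C@H:6]1C=O`.

The step drawn here, read from left to right, is a 1,3-dipolar cycloaddition of a sulfine (a thiocarbonyl oxide) to an alkene.

Two bonds form. The new bond C9-C6 joins the methylene end to the carbon that bears the formyl group, and the new bond O7-C5 joins the oxygen to the carbon that bears the two methyl groups. C6-C5 drops to a single bond, and so does C9-S4. The product `C[C:5]1(C)[O:7][S:4][CH2:9][C@H:6]1C=O` holds a five-membered ring, with C5, O7, S4, C9 and C6 in that sequence around it. In this ring C5 has four neighbours: two methyl carbons, O7 and C6. C6 has C5, C9, the formyl carbon and one hydrogen, and it is drawn with a defined configuration. S4 has C9 and O7 as its neighbours.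

Energies and bond orders now come in, and they need a convention. Barriers are counted from the complex of the two partners; unless something else is named they are given in electronic energy, in the gas phase, at B3LYP-D3(BJ)/def2-SVP. By bond order is meant the Wiberg bond order in the IAO basis, by charge the IAO charge.

How far apart do C9 and C6, and O7 and C5, stand near the start of the path? At 3% of the stretch of the path in which the bonds change the electronic energy at B3LYP-D3(BJ)/def2-SVP in the gas phase is 7.0 kcal/mol above the complex of the two partners, with C9-C6 at 2.75 Å (bond order 0.05), O7-C5 at 2.52 Å (0.06).

Where does the transition state lie? The transition state comes at 42% of the stretch of the path in which the bonds change. Judged by how far the bond changes have come, the transition state is early. The path has a single stage. The transition state treated here is endo, with the formyl group s-trans to the reacting C6-C5 double bond.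

How high does this transition state stand? The calculation gives a 15.4 kcal/mol barrier in electronic energy above the complex of the two partners at B3LYP-D3(BJ)/def2-SVP in the gas phase. Beside it stands a 23.0 kcal/mol barrier in electronic energy above the complex of the two partners at ωB97M-V/def2-TZVP//B3LYP-D3(BJ)/def2-SVP in the gas phase.

How long are C9-C6 and O7-C5 at a point past the transition state? At 74% of the stretch of the path in which the bonds change the electronic energy at B3LYP-D3(BJ)/def2-SVP in the gas phase is 0.1 kcal/mol below the complex of the two partners, with C9-C6 at 1.86 Å (bond order 0.79), O7-C5 at 1.86 Å (0.66).

At 74% of that stretch the path is not yet at its end: the energy there lies 32.0 kcal/mol above the minimum at the product end of the path. The step has a -32.1 kcal/mol reaction energy in electronic energy between the minima at the two ends of the path at B3LYP-D3(BJ)/def2-SVP in the gas phase. Oxidised sulfur needs a larger basis than def2-SVP. This step's reaction energy is better taken from ωB97M-V/def2-TZVP, which on the same geometries gives -27.9 kcal/mol.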